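The groups at the reacting atoms can be read straight from the drawing of the step, `CC(C)C/[CH:5]=[CH:4]/[CH2:9][SiH:7](C)C>>CC(C)C[C@H:5]([CH:4]=[CH2:9])[SiH:7](C)C`. On the left stands one open chain with a single carbon-carbon double bond and a single silicon atom. C5 is an alkene carbon that bears one hydrogen and an isobutyl group, attached through the methylene carbon of that group. C4 is the other alkene carbon; it bears one hydrogen and is joined to C9. C9 is a methylene carbon bonded to C4 and Si7. Si7 bears one hydrogen and two methyl groups. The isobutyl group and C9 are drawn trans across the C4-C5 double bond, which is an internal one. As drawn, from left to right, this step is a 1,3-silyl shift of an allylsilane.

The three carbons C9, C4 and C5 form the unit across which silicon moves. Si7 is bonded to C9 on the left and to C5 on the right. The new bond Si7-C5 forms, and Si7-C9 breaks; these are the one bond made and the one bond lost in the drawing. The carbon frame changes with them: C4-C5 drops to a single bond, and C9-C4 rises to a double bond. Si7 keeps its hydrogen and its two methyl groups, and C5 keeps the isobutyl group. C4 carries one hydrogen in both structures.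

Reactant and product are isomers, and the product is itself an allylsilane, with silicon on the carbon next to the double bond. In the reactant the carbon bonded to silicon, C9, bears two hydrogens. In the product the carbon bonded to silicon, C5, bears one hydrogen and the isobutyl group. C4 and C9 now make up a vinyl group on C5, and C9 is its methylene end, a terminal alkene carbon. C5 thus bears four different groups: the hydrogen, the isobutyl group, the vinyl group and the dimethylsilyl group. The product has a stereocentre at C5, drawn in one configuration.

At B3LYP-D3(BJ)/def2-SVP in the gas phase: electronic energies, counted from the minimum at the reactant end of the path; a bond's progress is the share made of its change in Wiberg bond order between the path's two ends. 51.0 kcal/mol is the barrier, +4.1 kcal/mol the reaction energy. The saddle point in numbers: Si7-C5 2.36 Å (bond order 0.25) and Si7-C9 2.35 Å (bond order 0.24). The 45 steps of its class, computed alike, have a median of 52% for how far the two forming and breaking bonds have come at the saddle point, and eight of ten lie between 50% and 54%; here it is 52% on the mean: this step lies inside that span. Halved at the median of their reaction energies, +4.2 kcal/mol, these steps show a median of 51% at the saddle points of the less uphill half and of 53% in the other half: in this class the bonds have come less far at the saddle points of the less uphill steps; this step is of the less uphill half. Three classes, computed alike and ordered by their median reaction energies, each with that median and, behind it, the median of how far the bonds have come at its saddle points: an allylboration of an aldehyde, 88 steps: -35.9 kcal/mol, 38%; a ring closure of an alpha-diazoimine to a 1,2,3-triazole, 69 steps: -21.5 kcal/mol, 20%; this step's class, 45 steps: +4.2 kcal/mol, 52%. Over the steps of this step's class the bond in Si7-C5's place is the further along at the saddle point in 0 of every 100, the one in Si7-C9's place in 100; in 0 the two are level or no call can be made; in this step Si7-C9 is the further along. Eight of ten or more of the steps of this step's class keep within 2 points of its median; allow for as much on a next step of the class; less far the less uphill that next step is.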